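What happens to this ring ketone when it gives off carbon monoxide, and how high is the barrier to that?

The bonds to make and break can be read from the reaction as drawn: `C[C:9]1=[C:7](c2ccco2)[CH2:6][C:8](=[O:4])[CH2:5]1>>C[C:9]([C:7](c1ccco1)=[CH2:6])=[CH2:5].[C-:8]#[O+:4]`. C6-C8 breaks and C5-C8 breaks, and both of these bonds belong to the carbonyl carbon C8. No new pair of atoms is joined, so everything else is a change of order: C6-C7 rises to a double bond, C9-C5 rises to a double bond, C7-C9 drops to a single bond, and C8-O4 rises to a triple bond.

Now look at the reactant, `C[C:9]1=[C:7](c2ccco2)[CH2:6][C:8](=[O:4])[CH2:5]1`. Its five-membered ring runs C5, C8, C6, C7, C9 and back to C5. C8 carries the carbonyl oxygen O4, and the methylene groups C5 and C6 stand on either side of it. C7 and C9 share the ring's double bond. C9 bears a methyl group, and C7 bears a furan ring, attached through the carbon next to the furan oxygen.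

Follow the atoms one at a time. C5 is bound to C8 and C9 in the reactant, and in the product it is bound to C9 alone, by a double bond. C6 goes the same way on its side: bound to C8 and C7 in the reactant, then to C7 alone, by a double bond. Take C8 and O4 out of the ring and C5, C9, C7 and C6 remain as a chain of four carbons, with a methylene group at each end. That chain is the diene `[CH2:5]=[C:9](C)[C:7](=[CH2:6])c1ccco1`, and C8 and O4 leave as carbon monoxide, `[C-]#[O+]`. No hydrogen moves, C9 keeps its methyl group and C7 keeps its furan ring. One molecule becomes two across a single saddle point.

How high is that saddle point?

Each number in a solvent rests on single points at the gas-phase geometries, in electronic energy at B3LYP-D3(BJ)/def2-SVP, and is set against the gas phase; the barrier is counted from the minimum at the reactant end of the path; up to 0.5 kcal/mol counts as about the same. The calculation finds a barrier of 58.1 kcal/mol in the gas phase for this step. Acetonitrile raises the barrier by 2.2 kcal/mol in the conductor-like model and raises it by 4.1 kcal/mol in SMD. Toluene raises the barrier by 1.2 kcal/mol in the conductor-like model and raises it by 3.3 kcal/mol in SMD. In the conductor-like model the barrier comes out 1.0 kcal/mol higher in acetonitrile than in toluene. By charge is meant the IAO charge. The labelled atoms are the five ring carbons C5, C6, C7, C8 and C9 and the carbonyl oxygen O4 as drawn; at them C6-C8 breaks, C5-C8 breaks, C6-C7 rises to a double bond, C9-C5 rises to a double bond, C7-C9 drops to a single bond and C8-O4 rises to a triple bond. The labelled atoms bear 0.42 e less charge, whatever its sign, at the transition state than at the reactant end of the path. Take 100 steps computed alike whose labelled atoms bear over 0.10 e less charge, signs aside, at the transition state: acetonitrile in the conductor-like model lowers the barrier in 31 of them, leaves it about the same in 36 and raises it in 33; this step is among the 33 with the higher barrier; in SMD acetonitrile raises this step's barrier.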